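`CCOC(=O)/[CH:2]=[CH:5]/[CH2:7][B:3]1OCCO1>>CCOC(=O)[C@@H:2]([CH:5]=[CH2:7])[B:3]1OCCO1`

`Brc1ccc(/[CH:2]=[CH:5]/[CH2:7][B:3]2OCCO2)cc1>>Brc1ccc([C@H:2]([CH:5]=[CH2:7])[B:3]2OCCO2)cc1`

Read from left to right, both reactions drawn here are of one class: each is a 1,3-borotropic shift of an allylboron compound.

The single change between the two structures is the group on C2: an ethoxycarbonyl group in the ethoxycarbonyl member, a 4-bromophenyl group in the 4-bromophenyl member. The ethoxycarbonyl group is an ethyl ester joined through its carbonyl carbon; the 4-bromophenyl group is a benzene ring joined through one ring carbon, with bromine on the ring carbon opposite. The remainder of the two reactants is identical. Each holds a three-carbon chain of C2, C5 and C7, with a trans double bond C5-C2 and a methylene carbon C7 that carries boron, B3. The boron-bearing ring is five-membered, made of one boron, two oxygen and two carbon atoms, and it stands unchanged on both sides of the arrow. In both reactions the bond B3-C2 forms and the bond B3-C7 breaks, which carries boron from one end of the chain to the other. As drawn, C5-C2 drops to a single bond and C7-C5 rises to a double bond. The varied group stands directly on C2, the atom that receives boron, and it remains bonded to C2 in the product. In each product C2 is a stereocentre, drawn as one configuration, and bears hydrogen, boron, the varied group and C5, while C5 and C7 make up a terminal vinyl group.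

The geometries come from B3LYP-D3(BJ)/def2-SVP for both kinds of energy, the harmonic frequencies from the same level; two barriers that lie 1.0 kcal/mol or less apart count as too close to call; the barriers are told at B3LYP-D3(BJ)/def2-SVP, in the gas phase, all of them; the zero of both barriers is the reactant at its lowest located minimum; to get the zero-point-corrected energy, the harmonic vibrations' zero-point energy is added to the electronic energy.

In electronic energy one finds a barrier of 40.4 kcal/mol for the ethoxycarbonyl member and of 42.0 kcal/mol for the 4-bromophenyl member; between the two lies a gap of 1.6 kcal/mol, the ethoxycarbonyl member being the lower.

The ethoxycarbonyl member's barrier stands at 39.4 kcal/mol and the 4-bromophenyl member's at 41.0 kcal/mol in the zero-point-corrected energy; between the two lies a gap of 1.6 kcal/mol, the ethoxycarbonyl member being the lower.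

The change from electronic energy to the zero-point-corrected energy moves the ethoxycarbonyl member's barrier by -1.0 kcal/mol and the 4-bromophenyl member's by -1.0 kcal/mol; the gap, the 4-bromophenyl member's barrier less the ethoxycarbonyl member's, stays at +1.6 kcal/mol: no move, to the tenth.

Over 90 counted pairs, made of 91 reactions of this class, the median size of a barrier's move is 0.7 kcal/mol, that of a gap's move 0.2 kcal/mol; 0.4 kcal/mol or less holds for eight of ten gaps; 56 of the pairs have a gap that is called in electronic energy: in the zero-point-corrected energy the order is kept in 54 of these, turned round in none and too close to call in 2; the count holds this pair too.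

For a further pair of this class, what the gap is in electronic energy serves as the estimate in the zero-point-corrected energy, and 0.4 kcal/mol is what eight of ten keep within; against a gap's 0.2 kcal/mol, a barrier's own median move is 0.7 kcal/mol: twice as much or more; the 0.4 kcal/mol comes from the spread of the gaps' moves and holds nothing of the error of the harmonic treatment.

Here the gap moves by 0.0 kcal/mol and so lies within the 0.4 kcal/mol that eight of ten keep; the order of the two holds, with the ethoxycarbonyl member the lower in electronic energy as in the zero-point-corrected energy.

How often such an estimate holds was counted on some computed cases of the class; for further cases it may hold less often.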